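How high is the barrier of the step `n1([c:4](c2nnc(c-2c(n1)-c1ccccc1)C)[O-:1])CC.[CH2:2]([Br:8])C=C>>n1n(CC)[c:4]([O:1][CH2:2]C=C)c2nnc(c-2c1-c1ccccc1)C.[Br-:8]`?

In kind, the step is an SN2 attack on an alkyl halide by an aryloxide.

Which bonds have to change? O1-C2 forms and C2-Br8 breaks. The new bond and the old one share C2, so one carbon carries both changes. In the reactants the formal negative charge sits on O1; in the products it sits on the bromide.

What stands around the reacting atoms? C2 is a methylene carbon, bonded to Br8 and to a vinyl group. O1 sits on C4, a ring carbon. The neighbours of C4 are a ring-fusion carbon and the ring nitrogen that bears the ethyl group.

What does the rest of the substrate look like? A six-membered ring is fused to a five-membered ring. The six-membered ring bears the phenyl group as well as the ethyl group, and the five-membered ring bears a methyl group.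

How long is the breaking bond at the transition state? The computation gives a C2-Br8 separation of 1.98 Å in the path's first minimum and C2-Br8 measuring 2.69 Å at the saddle.

And the forming bond? The optimised saddle point has O1-C2 at 1.87 Å at the saddle, set beside O1-C2 at 1.46 Å at the product end.

How do the three atoms line up around C2? The geometry has O1-C2-Br8 at 165° at the saddle point.

Now the bonding: the charges and the Wiberg bond orders are those of GFN2-xTB.

What are the bond orders of the two changing bonds at the transition state? The computation returns a bond order of 0.42 for O1-C2 at the transition state and a bond order of 0.33 for C2-Br8. For C4-O1, drawn single on both sides, the computed structure carries a bond order of 1.38 for C4-O1.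

Which partner gives electrons? The substrate has given up charge at the saddle point, and the allyl bromide has taken up charge at the saddle point.

What, then, is the height asked for at the beginning?

Both geometries and energies come from the neural network potential OrbMol v2. Energies are gas-phase free energy (298 K and 1 atm, low modes after Grimme), counted from the separate molecules, if nothing else is said. The step carries a 24.4 kcal/mol barrier. A single initial conformer underlies the barrier.

What separates the two sides of the step? The balance of reactants and products is a reaction energy that comes to 18.0 kcal/mol between the separated, relaxed molecules of both sides. The potential was trained to match ωB97M-V/def2-TZVPD. The uphill reaction energy belongs to the gas phase, where nothing solvates the small halide ion; in a polar solvent such an alkylation as a rule runs downhill.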